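`C[C@@H](C(=O)C(F)(F)F)[c:1]1[n:6][s:7][c:9](=O)[o:4]1>>C[C@@H](C(=O)C(F)(F)F)[C:1]#[N+:6][S-:7].O=[C:9]=[O:4]`

`COC(OC)[C@H](C)[c:1]1[n:6][s:7][c:9](=O)[o:4]1>>COC(OC)[C@H](C)[C:1]#[N+:6][S-:7].O=[C:9]=[O:4]`

As drawn, from left to right, either reaction is a loss of carbon dioxide from a 1,3,4-oxathiazol-2-one to a nitrile sulfide.

The trifluoroacetyl member and the dimethoxymethyl member share one reacting core: a five-membered ring of two carbons, one nitrogen, one sulfur and one oxygen, with one ring carbon also carrying a doubly bonded oxygen outside the ring. In the labelled structures the ring runs from C1 to N6, S7, C9 and O4, and O4 closes back onto C1; C9 is the carbonyl carbon. In each reaction two ring bonds break, C1-O4 and S7-C9, and no new bond forms between the labelled atoms. C9-O4 gains double-bond character, and in the drawn product C1 and N6 are joined by a triple bond. The ring gives two products: carbon dioxide, made of C9, O4 and the carbonyl oxygen, and a nitrile sulfide, the chain C1, N6, S7 with a formal positive charge on N6 and a formal negative charge on S7. C1 keeps its side chain, a carbon bearing a methyl group and a hydrogen. That side-chain carbon also bears the one group that is changed: a trifluoroacetyl group in the trifluoroacetyl member, a dimethoxymethyl group in the dimethoxymethyl member. The changed group sits on the neighbour of the reacting atom C1, two bonds from it, and none of its own bonds is among those that break.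

The zero of both barriers is the reactant at its lowest located minimum; both kinds of energy rest on the geometries computed at B3LYP-D3(BJ)/def2-SVP, and the harmonic frequencies are computed there too; the numbers compared are barriers at B3LYP-D3(BJ)/def2-SVP in the gas phase; at 1.0 kcal/mol or less a gap counts as too close to call; 298.15 K and 1 atm, ideal gas, are the conditions of the free energies. The trifluoroacetyl member comes to a barrier of 34.6 kcal/mol in electronic energy, the dimethoxymethyl member to one of 31.0 kcal/mol: the two lie 3.6 kcal/mol apart, and the dimethoxymethyl member has the lower barrier. The trifluoroacetyl member's barrier stands at 31.5 kcal/mol and the dimethoxymethyl member's at 28.4 kcal/mol in free energy; the gap is 3.1 kcal/mol, and the lower barrier is the dimethoxymethyl member's. Between electronic energy and free energy the two barriers move by -3.1 kcal/mol (the trifluoroacetyl member) and -2.6 kcal/mol (the dimethoxymethyl member); the gap between the two, counted as the dimethoxymethyl member's barrier less the trifluoroacetyl member's, changes from -3.6 kcal/mol to -3.1 kcal/mol, by 0.5 kcal/mol. Across 189 counted pairs of 157 reactions in this class, a gap moves by 0.2 kcal/mol in the median where a barrier moves by 3.3 kcal/mol (sizes alone), and by 0.5 kcal/mol or less in eight pairs of ten; counted over the 73 pairs whose gap is called in electronic energy: the same order in free energy in 64, the other order in none, too close to call in 9; this pair is one of those counted. Where a further pair of the class comes in, the estimate of the gap in free energy is the gap in electronic energy, to within 0.5 kcal/mol in eight cases of ten; a barrier by itself moves by 3.3 kcal/mol in the median, at least twice as far as a gap (0.2 kcal/mol); the 0.5 kcal/mol comes from the spread of the gaps' moves and holds nothing of the error of the harmonic treatment. This pair's gap moves by 0.5 kcal/mol, within the 0.5 kcal/mol that eight of ten keep; the order of the two holds, with the dimethoxymethyl member the lower in electronic energy as in free energy.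

How often such an estimate holds was counted on some computed cases of the class; for further cases it may hold less often.

With the geometries unchanged, a better level, ωB97M-V/def2-TZVP, gives electronic barriers of 42.0 kcal/mol for the trifluoroacetyl member and 37.4 kcal/mol for the dimethoxymethyl member.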